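The question is how high the barrier of the step `CC(=O)[C:4]#[N+:7][N-:2]C.CO[C:8]#[C:5]C>>CO[c:8]1[n:2](C)[n:7][c:4](C(C)=O)[c:5]1C` stands, how long its two forming bonds are at the transition state and where that transition state lies along the path.

The forecaster reasoned that the acetyl group on C4 would withdraw electron density and make C4 the electrophilic terminus. The forecaster reasoned that N2 would be the electron-rich end, with its methyl group and its formal negative charge.

The step drawn here, read from left to right, is a 1,3-dipolar cycloaddition of a nitrile imine to an alkyne. Partner A is `C[N-:2][N+:7]#[C:4]C(C)=O`, which bears N2, C4 and N7, and partner B is `C[C:5]#[C:8]OC`, which bears C5 and C8. As drawn, C4 carries the acetyl group and is joined to N7, which is joined to N2, and N2 carries a methyl group. In partner B, C8 carries the methoxy group and C5 carries a methyl group, and the two carbons are joined by a triple bond. Two bonds form, C4-C5 and N2-C8, and these close a five-membered ring of C4, C5, C8, N2 and N7. The acetyl group stays on C4, the methoxy group on C8 and the methyl groups on C5 and N2.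

The forecaster argued that the methoxy group on C8 would push electron density through the triple bond onto C5. It concluded that C5 should be the nucleophilic carbon and that C8 should be the carbon to pair with the nitrogen. The forecaster judged that this pairing of C4 with C5 and of N2 with C8 would be the matched one. It expected C4-C5 to be clearly the shorter forming bond at the transition state because that bond would join the most nucleophilic atom to the most electrophilic atom. It expected N2-C8 to stay well behind as the longer of the two.

The forecaster reasoned that a good electronic match and a linear, highly reactive dipole should keep the barrier low. It assumed that an alkyne would be a slightly stiffer partner than an alkene and that this should add some cost. The forecaster thought that the strong complementarity of the two partners and the large release of energy should outweigh that cost. It concluded that both forming bonds would still be long at the saddle point. It expected the geometries of the two reactants to be only slightly distorted there, and it inferred that the transition state would lie early on the path.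

The answer now comes from the calculation. What follows is electronic energy at ωB97M-V/def2-TZVP on geometries from B3LYP-D3(BJ)/def2-SVP in the gas phase, with each barrier counted from the separated molecules, wherever nothing else is named. The optimised saddle point has a single imaginary frequency of 336i cm-1. In that mode, C4-C5 makes up 53% of the stretching of the two forming bonds in the imaginary mode, and N2-C8 makes up 47% of the stretching of the two forming bonds in the imaginary mode. Along the path the bonds change in one stage.

To reach the saddle point, partner A and partner B have to cross a barrier that comes to 11.5 kcal/mol above the separated molecules, in electronic energy at ωB97M-V/def2-TZVP//B3LYP-D3(BJ)/def2-SVP in the gas phase. The blind forecast of 11.0 kcal/mol for the barrier in electronic energy above the separated molecules at ωB97M-V/def2-TZVP//B3LYP-D3(BJ)/def2-SVP in the gas phase proved 0.5 kcal/mol too low, which counts as a hit. The step as a whole comes with a -119.9 kcal/mol reaction energy between the separate, relaxed molecules of the two sides, in electronic energy at ωB97M-V/def2-TZVP//B3LYP-D3(BJ)/def2-SVP in the gas phase.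

The geometry of the saddle point is the next matter. The structure has a C4-C5 distance of 2.50 Å at the transition state. The forecast of 2.15 Å for C4-C5 proved 0.35 Å too short. For the bond from the nitrogen terminus to the carbon with the methoxy group, the optimised geometry has an N2-C8 distance of 2.25 Å. The forecast of 2.55 Å for N2-C8 proved 0.30 Å too long. The closed ring has a C4-C5 distance of 1.43 Å at the product end of the path and an N2-C8 distance of 1.37 Å.

How far the bonding has come is a question for the bond orders. By bond order is meant the Wiberg bond order in the IAO basis, by charge the IAO charge, at B3LYP-D3(BJ)/def2-SVP. The bond order of C4-C5 at the transition state, 0.19, and that of N2-C8, 0.20, are about the same. Of the bonds already present in the partners, the saddle point has N7-N2 with a bond order of 1.52 at the transition state, C4-N7 with a bond order of 2.02 and C5-C8 with a bond order of 2.48. N2-C8 and C4-C5 are about equally far along at the transition state, with a synchronicity of 0.92 at the transition state. C4-C5 has covered 15% of the way to its product bond order at the transition state, and N2-C8 has covered 17% of the way to its product bond order. On average the two forming bonds stand at 16% of their change in bond order. The blind forecast that the transition state would be early holds: the saddle point is early.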